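What happens to the bonds in the step `c1ccc(CN2CC(=C(c3ccccc3)c3ccccc3)[C:2]([O:8][CH2:4][CH:5]=[CH2:7])=[CH:9]C2)cc1>>c1ccc(CN2CC(=C(c3ccccc3)c3ccccc3)[C:2](=[O:8])[C@H:9]([CH2:7][CH:5]=[CH2:4])C2)cc1`, and how high is its barrier?

C7-C9 has to form and C4-O8 has to break. As drawn, the step is the Claisen rearrangement of an allyl enol ether. In the same step C2-C9 turns into a single bond and O8-C2 becomes a double bond, while C5-C4 becomes double and C7-C5 drops to a single bond.

The ring of the reactant is six-membered, with a benzyl group on its nitrogen. O8 is bonded to C2, and C2 is bonded to the ring carbon that carries the diphenylmethylidene group. C9 bears one hydrogen and a ring methylene group next to that nitrogen. C4 is the methylene group on O8, C5 is its neighbour with one hydrogen, and C7 is the terminal methylene group. In the product, C9 carries the chain of C7, C5 and C4, and C2 bears O8 as a carbonyl oxygen.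

What are the reference lengths of the two bonds? The optimised structures have C4-O8 measuring 1.43 Å at the reactant end of the path and C7-C9 at 1.54 Å at the product end of the path. How long are the two bonds at the saddle point? The saddle point shows 2.14 Å for C7-C9 and 1.83 Å for C4-O8 at the transition state.

In what comes next, the Wiberg bond orders were taken from GFN2-xTB. What are the bond orders at the saddle point? The forming and the breaking bond have C7-C9 with a bond order of 0.38 at the transition state and C4-O8 with a bond order of 0.50. The enol part has C2-C9 with a bond order of 1.39 and O8-C2 with a bond order of 1.33. The allyl part has C5-C4 with a bond order of 1.35 and C7-C5 with a bond order of 1.51.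

How high is the barrier, and where does the step finish? Behind both geometries and energies stands OrbMol v2, a neural network potential. Here, gas-phase electronic energy is meant, counted from the reactant-side minimum, unless said otherwise. For this step the calculation shows a 30.3 kcal/mol barrier. The reaction closes with a -14.0 kcal/mol reaction energy, between the path's two minima. The path began from a single starting conformer. The potential imitates ωB97M-V/def2-TZVPD. To agree with DFT on similar steps, the energy of the saddle point was lowered by three tenths of a kcal/mol.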